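The bonds to look for in `COC(=O)[N-:8]/[N+:4](C)=[N:6]/C.CO[CH:5]=[CH2:9]>>COC(=O)[N:8]1[N:4](C)[N:6](C)[CH2:9][C@@H:5]1OC` are N6-C9 and N8-C5, both new. On the alkene side, C9-C5 drops to a single bond; in the three-nitrogen chain, N6-N4 drops to a single bond. The ester group sits on N8, the methoxy group on C5, and methyl groups on N4 and N6. N8, N4, N6, C9 and C5 end up joined in a ring of five atoms.

The step drawn here, read from left to right, is a 1,3-dipolar cycloaddition of an azimine to an alkene.

Anyone planning this reaction has a plain question: how high is the barrier? And when somebody quotes that barrier, which number is meant? The saddle point is one structure, but its height can be written down in several ways. How far apart do those ways lie?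

For a start, unless the sentence names something else, read every energy as electronic energy at ωB97M-V/def2-TZVP on geometries from B3LYP-D3(BJ)/def2-SVP in the gas phase and every barrier as measured from the separated molecules. On that footing the step has a barrier of 9.5 kcal/mol at ωB97M-V/def2-TZVP//B3LYP-D3(BJ)/def2-SVP in the gas phase, in electronic energy, above the separated molecules. Zero-point energy comes next, and with it the step shows a barrier of 10.7 kcal/mol at ωB97M-V/def2-TZVP//B3LYP-D3(BJ)/def2-SVP in the gas phase, in electronic energy with zero-point energy, above the separated molecules. Enthalpy is the following entry, with a barrier of 10.0 kcal/mol at ωB97M-V/def2-TZVP//B3LYP-D3(BJ)/def2-SVP in the gas phase, in enthalpy, above the separated molecules. Free energy is the figure a planner reads next, and here the step carries a barrier of 24.3 kcal/mol at ωB97M-V/def2-TZVP//B3LYP-D3(BJ)/def2-SVP in the gas phase, in free energy (harmonic, 1 atm), above the separated molecules.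

The treatment of low modes after Grimme gives each vibration an entropy between that of a harmonic oscillator and that of a free rotor, closer to the rotor the softer the vibration, and it leaves zero-point energy and enthalpy harmonic. With that treatment the step shows a barrier of 24.4 kcal/mol at ωB97M-V/def2-TZVP//B3LYP-D3(BJ)/def2-SVP in the gas phase, in free energy (low modes after Grimme, 1 atm), above the separated molecules.

The standard state is the remaining switch. The harmonic treatment then comes to a barrier of 22.4 kcal/mol at ωB97M-V/def2-TZVP//B3LYP-D3(BJ)/def2-SVP in the gas phase, in free energy (harmonic, 1 M), above the separated molecules. With the low modes treated after Grimme, the same switch brings a barrier of 22.5 kcal/mol at ωB97M-V/def2-TZVP//B3LYP-D3(BJ)/def2-SVP in the gas phase, in free energy (low modes after Grimme, 1 M), above the separated molecules.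

That leaves the destination of the step, the ring in `COC(=O)N1[C@@H](OC)CN(C)N1C`. The path ends with a reaction energy of -38.0 kcal/mol at ωB97M-V/def2-TZVP//B3LYP-D3(BJ)/def2-SVP in the gas phase, in electronic energy, between the minima at the two ends of the path. The same path also carries a reaction energy of -32.3 kcal/mol at B3LYP-D3(BJ)/def2-SVP in the gas phase, in electronic energy, between the minima at the two ends of the path.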